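In `C[C@H]1[C@H]([N+](=O)[O-])[C@@:4]2(C)[N:9]=[N:7][C@@H:3]1[N:8]=[N:1]2>>C[C@H]1[C@H]([N+](=O)[O-])[C:4](C)=[N:9][N:7]=[CH:3]1.[N:8]#[N:1]` the bonds to break are C4-N1 and N8-C3, and the drawing has no bond forming between atoms that were apart. The step drawn here, read from left to right, is a retro-Diels-Alder loss of dinitrogen from the bicyclic adduct of an azine and an alkene. The reactant has two bridgeheads, C4 and C3, spanned by three two-atom bridges: N7-N9 and N1-N8, each drawn as a nitrogen-nitrogen double bond, and a bridge of two saturated carbons. Any two of the bridges close a six-membered ring. C4 carries a methyl group and C3 a hydrogen. The bridge carbon joined to C4 carries a nitro group, and the bridge carbon joined to C3 carries a methyl group. Once C4-N1 and N8-C3 are broken, N1 and N8 leave as dinitrogen, with a triple bond between them. In the six-membered ring that remains, C4-N9 rises to a double bond at the methyl-bearing C4, C3-N7 rises to a double bond at C3 with its hydrogen, and N7-N9 drops to a single bond. Electronic energies in the gas phase, barriers from the reactant at its lowest located minimum; both levels on geometries from B3LYP-D3(BJ)/def2-SVP. At M06-2X/def2-TZVP this step's barrier is 10.5 kcal/mol, at ωB97M-V/def2-TZVP 11.9 kcal/mol: a move by +1.4 kcal/mol. That move has a median of +1.3 kcal/mol in its class (376 steps computed alike) and runs from +1.2 kcal/mol to +1.5 kcal/mol in eight of ten: this step lies inside that span. What carries over to a next step computed alike is the barrier at M06-2X/def2-TZVP plus the class's median, with an allowance of 0.2 kcal/mol, as an estimate of the barrier at ωB97M-V/def2-TZVP: eight of ten or more of the counted steps lay inside. Taken as it is, this step's barrier at M06-2X/def2-TZVP misses the one at ωB97M-V/def2-TZVP by 1.4 kcal/mol; the class's median added gives a sum of 11.8 kcal/mol, 0.1 kcal/mol away: within the allowance. This step is one of the 376 steps counted.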